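In `[N-:4]=[N+:9]=[O:6]` and `C[C:5](CC#N)=[CH2:2]`, the bonds to be made tie the two ends of the chain N4, N9, O6 to the two carbons of the double bond, C2 and C5. Two new bonds form and none breaks. O6-N9 drops to a single bond, and C2-C5 drops to a single bond as well. A ring of five atoms closes, with N9 in it between N4 and O6. C2 is a methylene end with two hydrogens. C5 carries a methyl group and a cyanomethyl arm, and the cyano group itself takes no part in the drawn change.

That leaves a fork, for the chain can lie across the double bond in two ways. The reaction `[N-:4]=[N+:9]=[O:6].C[C:5](CC#N)=[CH2:2]>>C[C@:5]1(CC#N)[N:4]=[N:9][O:6][CH2:2]1` is the substituted carbon at nitrogen path: O6-C2 and N4-C5 form. Its product, `C[C@@:5]1(CC#N)[CH2:2][O:6][N:9]=[N:4]1`, has the ring sequence C5, N4, N9, O6, C2. The reaction `[N-:4]=[N+:9]=[O:6].C[C:5](CC#N)=[CH2:2]>>C[C@@:5]1(CC#N)[O:6][N:9]=[N:4][CH2:2]1` is the substituted carbon at oxygen path: O6-C5 and N4-C2 form. Its product, `C[C@:5]1(CC#N)[CH2:2][N:4]=[N:9][O:6]1`, has the ring sequence C5, O6, N9, N4, C2. Both products start from the same two molecules, and in both C5 ends with four different neighbours. Only the pairing of the four atoms O6, N4, C2 and C5 differs.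

Three questions are open. How long are the new bonds at each transition state? What barrier does each path have? And where do the two transition states part company?

Take the geometry. At each transition state the reacting atoms form a ring of five atoms, and both new bonds are present as stretched contacts. The optimised saddle point of the pairing that puts N4 on C5 shows lengths of 2.06 Å for O6-C2 and 2.03 Å for N4-C5 at the transition state of the substituted carbon at nitrogen path. The saddle point of the opposite pairing, with O6 on C5, shows lengths of 2.11 Å for O6-C5 and 1.98 Å for N4-C2 at the transition state of the substituted carbon at oxygen path.

How high do these two saddle points stand? For all energies here, the level is ωB97M-V/def2-TZVP//B3LYP-D3(BJ)/def2-SVP in the gas phase, the energies are given in electronic energy and a barrier is counted from the separated molecules, unless something else is named. Set side by side in the calculation, going from the substituted carbon at nitrogen path to the substituted carbon at oxygen path lowers the barrier in electronic energy above the separated molecules at ωB97M-V/def2-TZVP//B3LYP-D3(BJ)/def2-SVP in the gas phase by 1.8 kcal/mol, from 30.5 kcal/mol to 28.7 kcal/mol. With that gap in hand, the substituted carbon at oxygen path is favoured over the substituted carbon at nitrogen path, of the paths computed.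

What sets the two transition states apart? The next questions concern position along the path and charge, and for these the bond orders are of Wiberg's kind, in the IAO basis and the charges are IAO charges, at B3LYP-D3(BJ)/def2-SVP. On position, the transition state of the substituted carbon at nitrogen path is central, while the transition state of the substituted carbon at oxygen path is early.

Where does the charge sit in the chain? At the oxygen end, the charge on O6 at the transition state of the substituted carbon at oxygen path, -0.31 e, is more negative than that at the transition state of the substituted carbon at nitrogen path, -0.27 e. At the nitrogen end, the charge on N4 at the transition state of the substituted carbon at nitrogen path, -0.18 e, is more negative than that at the transition state of the substituted carbon at oxygen path, -0.15 e.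

And on the two carbons that are being attacked? The saddle point that pairs O6 with C2 has a charge of -0.21 e on C2 at the transition state of the substituted carbon at nitrogen path and a charge of 0.04 e on C5. The saddle point that pairs O6 with C5 has a charge of 0.10 e on C5 at the transition state of the substituted carbon at oxygen path and a charge of -0.28 e on C2.

What of the two finished rings? The reaction energy in electronic energy between the separate, relaxed molecules of the two sides at ωB97M-V/def2-TZVP//B3LYP-D3(BJ)/def2-SVP in the gas phase on the substituted carbon at nitrogen path, -11.4 kcal/mol, is higher than that on the substituted carbon at oxygen path, -13.4 kcal/mol.

And the barriers at the method used for the geometries? The barrier in electronic energy above the separated molecules at B3LYP-D3(BJ)/def2-SVP in the gas phase on the substituted carbon at nitrogen path, 25.1 kcal/mol, is higher than that on the substituted carbon at oxygen path, 23.2 kcal/mol.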